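On seeing `c1(nc(CC)no1)-c1cc(/[C:8](C)=[NH+:9]/c2ccc(OC)cc2)cs1.c1c[nH:4][c:3](C)[cH:1]1.c1ccc(cc1)OP([O-])(Oc1ccccc1)=O>>CCc1nc(on1)-c1cc([C@@:8](C)([C@@H:1]2[C:3](C)=[NH+:4]C=C2)[NH:9]c2ccc(cc2)OC)cs1.c1cc(ccc1)OP([O-])(Oc1ccccc1)=O`, the forecaster pictured the pyrrole attacking the substrate in an ion pair with the diphenyl phosphate.

The drawing shows an addition of an indole or pyrrole to an iminium ion, with a phosphate beside both.

What do the structures settle by themselves? One bond forms, C8-C1. C8 carries a methyl group and the double bond to N9. C1 stands in the five-membered ring next to C3, and C3 bears a methyl group. In the product C8-N9 becomes single, C1-C3 becomes a single bond and C3-N4 turns into a double bond. The positive charge drawn on N9 in the reactant stands on N4 in the product. What the drawings leave open are the height of the barrier and the length of C8-C1 in the transition structure.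

The forecaster reasoned that the phosphate would bridge the two partners. It expected that bridge to organise the approach and to temper the electrophilicity of C8. The forecaster thought the oxadiazole on the thiophene would raise that electrophilicity somewhat, while the methoxyaryl group on N9 should lower it. Attack at C1 should be less favoured than attack beside N4, and the forecaster expected the methyl group on C3 to stabilise the developing cation. To the forecaster, the tight ion pair would be well stabilised. The forecaster concluded with one figure for the barrier. For C8-C1 the forecaster inferred a separation from additions to iminium carbons.

What has to be known before any of this can be tested? The kind of energy and its source. Counting starts at the reactant-side minimum, with gas-phase free energy (298 K, 1 atm, low modes after Grimme), where nothing else is named; at the start of the path the molecules form a single complex. A neural network potential named OrbMol v2 produced both geometries and energies.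

Where does the product side stand? The two sides are separated by a reaction energy of 25.0 kcal/mol between the minima at either end, with the products still together as an ion pair. And how high is the saddle point? The computation gives a barrier of 27.4 kcal/mol. The blind forecast of 15.0 kcal/mol for the barrier lay 12.4 kcal/mol too low. The path was traced from a single initial conformer.

Now the bonds themselves. Bond orders are Wiberg's, computed with GFN2-xTB. How far has each changed in the one picture at the transition state? For the two bonds at C8, the structure has a bond order of 0.53 for C8-C1 in the transition state and a bond order of 1.21 for C8-N9. For the two ring bonds, it has a bond order of 1.17 for C1-C3 and a bond order of 1.47 for C3-N4.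

What distances go with these? The product side has C8-C1 measuring 1.64 Å at the end of the path. The saddle point has C8-C1 of length 1.90 Å at the transition state. The forecast of 2.10 Å for C8-C1 came out 0.20 Å too long. The potential imitates ωB97M-V in def2-TZVPD. One shift fitted to DFT on related steps raised the energy of the saddle point by four tenths of a kcal/mol.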